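What has to happen to the bonds in `Cc1ccc([C:4]2=[CH:7][CH2:5]C[CH2:9]2)cc1>>Cc1ccc([C:4]2=[CH:9]C[CH:5]=[CH:7]2)cc1.[H][H]`, and how high is the barrier to it?

Start with the bonds that have to be made and broken. One bond forms: H5-H9. Two bonds break: H5-C5 and C9-H9. Three ring bonds also change order. C5-C7 rises to a double bond. C4-C9 rises to a double bond. C7-C4 drops to a single bond.

Now read the reactant. It is a five-membered carbon ring with one double bond, C7-C4. C4 bears the para-methylphenyl group and no hydrogen, and C7 bears one hydrogen. Going on round the ring from C7, we meet C5, then an unlabelled methylene carbon, then C9, and C9 closes back onto C4. C5 and C9 each carry two hydrogens: H5 is one of the pair on C5, and H9 is one of the pair on C9. The unlabelled carbon stands between C5 and C9 along the ring.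

Follow the named atoms along their bonds: H5 sits on C5, C5 is joined to C7, C7 to C4, C4 to C9, and C9 holds H9. Every bond in that line changes, and the two hydrogens at its ends leave as one molecule.

Count the electron pairs as well. On the reactant side, three pairs are in play: those of H5-C5 and C9-H9, and the second pair of C7-C4. On the product side, three pairs stand in their place: that of H5-H9 and the second pairs of C5-C7 and C4-C9. No formal charge appears on either side.

The organic product is again a five-membered ring, now with two double bonds, C5-C7 and C4-C9, joined through the single bond C7-C4. The aryl group stays on C4, C7 keeps its hydrogen, and C5 and C9 keep one hydrogen each. The unlabelled methylene carbon keeps both of its hydrogens. All of these changes belong to one step, with one transition state between the reactant and the two products.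

Each number in a solvent rests on single points at the gas-phase geometries, in electronic energy at B3LYP-D3(BJ)/def2-SVP, and is set against the gas phase; the barrier is counted from the minimum at the reactant end of the path; up to 0.5 kcal/mol counts as about the same. The calculation finds a barrier of 61.0 kcal/mol in the gas phase for this step. In acetonitrile the barrier moves down 0.5 (conductor-like model) and down 0.3 (SMD), in toluene down 0.3 and up 0.1, in kcal/mol: all four lie within 0.5 and count as about the same as in the gas phase. By charge is meant the IAO charge. The named atoms are the ring carbons C4, C5, C7 and C9 and the hydrogens H5 and H9, and at them H5-H9 forms, H5-C5 breaks, C9-H9 breaks, C5-C7 rises to a double bond, C4-C9 rises to a double bond and C7-C4 drops to a single bond. Signs aside, the named atoms bear 0.38 e less charge at the transition state than at the reactant end of the path. In every 100 of the 7,221 steps computed alike whose named atoms bear over 0.10 e less charge, signs aside, at the transition state, acetonitrile in the conductor-like model lowers the barrier in 31, raises it in 32 and leaves it about the same in 37: this step belongs to the 37 with about the same barrier; in SMD acetonitrile leaves this step's barrier about the same.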